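`CC[N:9]=[N+:4]=[N-:7].COC(=O)OC[C:8]#[CH:6]>>CC[n:9]1[n:4][n:7][cH:6][c:8]1COC(=O)OC`

`C=CC[N:9]=[N+:4]=[N-:7].COC(=O)OC[C:8]#[CH:6]>>C=CC[n:9]1[n:4][n:7][cH:6][c:8]1COC(=O)OC`

Read from left to right, both reactions drawn here are of one class: each is a 1,3-dipolar cycloaddition of an azide to an alkyne.

The single change between the two structures lies on the azide: the ethyl member has an ethyl group on N9, and the allyl member has an allyl group on that same atom. The varied group is thus bonded directly to an atom at which a new bond forms. In both members the azide is a chain of three nitrogen atoms, with N4 in the middle, drawn with a positive formal charge, and N7 at the end, drawn with a negative one. The partner is the same molecule in both members, a terminal alkyne. Its C6 carries hydrogen, and its C8 carries a methylene group linked through oxygen to a methyl carbonate. Two bonds form, N9-C8 and N7-C6, and no bond is drawn as breaking. Each product is a triazole, a five-membered ring of N9, N4, N7, C6 and C8. In that ring, C8 bears the carbonate side chain and stands next to N9, which bears the ethyl or allyl group. The carbon-carbon double bond of the allyl group is drawn unchanged on both sides of the reaction.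

No structure is optimised anew for either level: the geometries are those of B3LYP-D3(BJ)/def2-SVP; which barrier is the lower is said only for gaps over 1.0 kcal/mol; either member's barrier starts from the separated molecules; the barriers are given in electronic energy, in the gas phase.

At B3LYP/def2-SVP the barrier is 17.7 kcal/mol for the ethyl member and 17.9 kcal/mol for the allyl member: the two lie 0.2 kcal/mol apart, too close to call.

For the ethyl member the barrier at B3LYP-D3(BJ)/def2-SVP is 10.8 kcal/mol, for the allyl member it is 8.3 kcal/mol: the allyl member has the lower barrier, by 2.5 kcal/mol.

With the change of level the ethyl member's barrier moves by -6.9 kcal/mol and the allyl member's by -9.6 kcal/mol; the allyl member's barrier less the ethyl member's makes a gap of +0.2 kcal/mol before the change and of -2.5 kcal/mol after, a move of 2.7 kcal/mol.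

For the 420 pairs counted in this class, which 327 reactions make up, a barrier's move has a median size of 6.4 kcal/mol, a gap's move one of 0.6 kcal/mol, and eight of ten gaps move by no more than 1.4 kcal/mol; of the 213 pairs whose gap is called at B3LYP/def2-SVP, the order at B3LYP-D3(BJ)/def2-SVP is the same in 163, the reverse in 7 and too close to call in 43; this pair is among those counted.

Should a further pair of this class come up, take the gap at B3LYP/def2-SVP as the estimate of the gap at B3LYP-D3(BJ)/def2-SVP, usually to within 1.4 kcal/mol; against a gap's 0.6 kcal/mol, a barrier's own median move is 6.4 kcal/mol: twice as much or more; what is counted is what the change of level does to a pair's gap, not the error of either level.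

Here the gap moves by 2.7 kcal/mol, which is beyond the allowance of 1.4 kcal/mol; the order of the two is too close to call at B3LYP/def2-SVP and called at B3LYP-D3(BJ)/def2-SVP, with the allyl member the lower.

How often such an estimate holds was counted on some computed cases of the class; for further cases it may hold less often.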